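Read from the structures as drawn, the case is `COC(=O)C[N:6]=[N+:2]=[N-:8].CC(=O)[N:3]=[C:9]=O>>COC(=O)C[n:6]1[n:2][n:8][n:3](C(C)=O)[c:9]1=O`. In the azide, N6 carries a methylene group that leads on to a methyl ester group, while N2 and N8 bear no substituent. In the isocyanate, N3 carries an acetyl group, and its neighbour C9 carries a doubly bonded oxygen. N6-C9 and N8-N3 are the two new bonds, and they close a ring of five atoms that keeps the acetyl group on N3 and the methylene group on N6. C9-N3, drawn double in the isocyanate, drops to a single bond, and so does N6-N2, drawn double in the azide. As drawn, from left to right, this step is a 1,3-dipolar cycloaddition of an organic azide to an isocyanate.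

How high is the barrier of this step? From which zero is its height counted, and how far does the number depend on the method behind it? What does a continuum solvent do to it?

The setting, unless another is named: electronic energy, ωB97M-V/def2-TZVP//B3LYP-D3(BJ)/def2-SVP, the gas phase, with a barrier measured from the separated molecules. For this saddle point the calculation yields a barrier of 20.8 kcal/mol at ωB97M-V/def2-TZVP//B3LYP-D3(BJ)/def2-SVP in the gas phase, in electronic energy, above the separated molecules. That zero is one of two available for a pair of partners. The two molecules also form a complex at the reactant end of the path, a minimum of its own. The same saddle point also carries a barrier of 27.5 kcal/mol at ωB97M-V/def2-TZVP//B3LYP-D3(BJ)/def2-SVP in the gas phase, in electronic energy, above the complex of the two partners. How far apart do the two zeros lie at the level of the geometry? Counted from the complex of the two partners the barrier in electronic energy at B3LYP-D3(BJ)/def2-SVP in the gas phase is 10.1 kcal/mol higher than counted from the separated molecules. The depth of the complex is no sharp number here: in a double-zeta basis close partners borrow each other's basis functions, and that lowers both the complex and the transition state by a few kcal/mol against the separated molecules.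

The method is the next question, and here the structures stay as they are while the energies are evaluated anew. With the saddle point and the minima on both sides kept as optimised at B3LYP-D3(BJ)/def2-SVP, the barrier in electronic energy above the separated molecules in the gas phase comes to 16.4 kcal/mol at B3LYP-D3(BJ)/def2-SVP, 16.9 kcal/mol at B3LYP-D3(BJ)/6-31G(d), 24.1 kcal/mol at ωB97X-D/def2-TZVP and 20.8 kcal/mol at ωB97M-V/def2-TZVP. Take the shifts in turn. With B3LYP-D3(BJ)/def2-SVP as the reference, B3LYP-D3(BJ)/6-31G(d)//B3LYP-D3(BJ)/def2-SVP moves the barrier, counted from the separated molecules, by no more than 0.5 kcal/mol, in electronic energy in the gas phase: the two values count as about the same. A different functional makes the next comparison. With B3LYP-D3(BJ)/def2-SVP as the reference, ωB97X-D/def2-TZVP//B3LYP-D3(BJ)/def2-SVP gives a barrier, counted from the separated molecules, that is 7.7 kcal/mol higher, in electronic energy in the gas phase.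

What remains is the medium, with two solvents, each in two continuum models. One solvent comes first. At B3LYP-D3(BJ)/def2-SVP, in electronic energy, a conductor-like polarizable continuum model of acetonitrile in place of the gas phase lowers the barrier, counted from the separated molecules, by 1.3 kcal/mol. At B3LYP-D3(BJ)/def2-SVP, in electronic energy, the SMD (solvation model based on density) continuum model of acetonitrile in place of the gas phase lowers the barrier, counted from the separated molecules, by 2.9 kcal/mol. The other solvent comes next, again in both models. At B3LYP-D3(BJ)/def2-SVP, in electronic energy, a conductor-like polarizable continuum model of toluene in place of the gas phase moves the barrier, counted from the separated molecules, by 0.6 kcal/mol: the two values count as about the same. At B3LYP-D3(BJ)/def2-SVP, in electronic energy, the SMD (solvation model based on density) continuum model of toluene in place of the gas phase lowers the barrier, counted from the separated molecules, by 2.7 kcal/mol.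

Where does the step lead? The path ends at the product `COC(=O)Cn1nnn(C(C)=O)c1=O`, with its ring closed. The step shows a -16.6 kcal/mol reaction energy at B3LYP-D3(BJ)/def2-SVP in the gas phase, in electronic energy, between the minima at the two ends of the path. The step has a -20.6 kcal/mol reaction energy at ωB97M-V/def2-TZVP//B3LYP-D3(BJ)/def2-SVP in the gas phase, in electronic energy, between the minima at the two ends of the path.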